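Bonds to make and break in `C[C:9]#[N+:8][N-:1]/[C:2](C)=[N:3]/c1ccco1>>C[c:9]1[n:8][n:1][c:2](C)[n:3]1-c1ccco1`: C9-N3 has to be made, and nothing is marked as broken. Everything else in this step is a reshuffling of bonds that are already there, between an open chain on the left and a ring on the right.

The step drawn here, read from left to right, is a ring closure of an N-imidoyl nitrile imine to a 4H-1,2,4-triazole.

Note to self: walk the chain of the reactant atom by atom. C9 carries a methyl group and has a triple bond to N8. N8 carries the formal plus charge and is bonded to N1. N1 carries the formal minus charge and has a single bond to C2. C2 carries another methyl group and has a double bond to N3. N3 carries a furan ring, attached through the ring carbon next to the furan oxygen. So the chain of five labelled atoms has C9 at one end and N3 at the other, and joining those two closes a ring.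

Now the product. The same five atoms form a five-membered ring, in the order C9, N8, N1, C2, N3, and C9-N3 is the new bond that closes it. Both formal charges are gone. Written with localised bonds, the ring has double bonds at C9-N8 and N1-C2 and single bonds at C2-N3 and C9-N3. Reading the two drawings side by side: N1-C2 rises to a double bond, C2-N3 drops to a single bond, and C9-N8 goes from a triple bond to a double bond.

What sits on the reacting atoms, as drawn: a methyl group on C9, a methyl group on C2, the furan ring on N3. N8 and N1 carry no group in either structure. All three groups stay on the atoms they started on, and the furan ring is drawn alike on both sides. C9 has two neighbours in the reactant, the methyl carbon and N8, and three in the product, with N3 added. N3 likewise goes from two neighbours, C2 and the furan carbon, to three, with C9 added.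

How far along its path does the saddle point of this closure lie, and where does that stand among steps of its kind?

Counted from the minimum at the reactant end of the path, the energies are electronic, at B3LYP-D3(BJ)/def2-SVP in the gas phase; how far a bond has come is measured by the share made of its change in Wiberg bond order from end to end of the path. The barrier comes to 5.8 kcal/mol, the reaction energy to -47.0 kcal/mol. The saddle point in numbers: C9-N3 2.45 Å (bond order 0.17). At the saddle point the forming bond has come 11% of its way; its class, 39 steps computed alike, has a median of 11%, with eight of ten from 10% to 12%: this step lies at that median. Cut in two at their median reaction energy, -50.8 kcal/mol, these steps stand so: the more downhill half has its saddle points at a median of 11%, the other half at 11%: within a point of each other: in this class the two halves do not part; this step is of the less downhill half. Beside two other classes computed alike, from the most downhill on, each with its median reaction energy and the median of how far the bonds have come at its saddle points: this step's own class, 39 steps: -50.8 kcal/mol, 11%; 379 steps of the kind a [2+2] cycloaddition of a ketene with a carbonyl compound to a beta-lactone: -30.4 kcal/mol, 34%; 422 steps of the kind a Diels-Alder reaction of an azine with an alkene: -5.7 kcal/mol, 42%. Within one point of the median of this step's class: there lie eight of ten or more of its steps, and so much a next step of the class has to allow for. With the geometries unchanged, a better level, ωB97M-V/def2-TZVP, gives this step a reaction energy of -56.7 kcal/mol. At ωB97M-V/def2-TZVP the median reaction energy for this step's class would be about -59 kcal/mol in place of -50.8 kcal/mol. At ωB97M-V/def2-TZVP the median reaction energy for the Diels-Alder reaction of an azine with an alkene would be about -12 kcal/mol in place of -5.7 kcal/mol.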